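`[CH2:9]=[NH+:5][CH2-:8].C/[CH:7]=[CH:4]/C(F)(F)F>>C[C@H:7]1[CH2:9][NH:5][CH2:8][C@@H:4]1C(F)(F)F`

`[CH2:9]=[NH+:5][CH2-:8].CO/[CH:4]=[CH:7]/C>>CO[C@H:4]1[CH2:8][NH:5][CH2:9][C@@H:7]1C`

Taken from left to right as drawn, each of the two reactions is a 1,3-dipolar cycloaddition of an azomethine ylide to an alkene.

One group separates the two reactions: the trifluoromethyl member has a trifluoromethyl group on C4, and the methoxy member has a methoxy group there, attached through its oxygen. The left-hand side of each reaction holds two separate molecules. One is the same in both members: a three-atom chain in which C9 is double-bonded to N5 and N5 is single-bonded to C8, with a formal plus charge on N5 and a formal minus charge on C8. The other is an alkene with its double bond between C7 and C4, a methyl group on C7 and the varied group on C4. The right-hand side of each reaction holds one neutral molecule, a saturated ring of five atoms: C4, C7, C9, N5 and C8. In both members C9-C7 forms and C8-C4 forms, and these two new bonds close the ring. Two double bonds are gone: C9-N5 drops to a single bond, and C7-C4 drops to a single bond. The varied group sits directly on C4, an atom whose bonds change: an alkene carbon on the left-hand side, a ring carbon holding the new C8-C4 bond on the right-hand side.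

The structures of reactants and products were optimised once, at B3LYP-D3(BJ)/def2-SVP, and their harmonic frequencies come from that level too; either member's reaction energy is a difference between the separate, relaxed molecules of the two sides: right-hand side less left-hand side; lower means more negative or less positive, and a lower member is named only where the two differ by more than 1.0 kcal/mol; only the kind of energy changes; level and medium stay B3LYP-D3(BJ)/def2-SVP and the gas phase; in the zero-point-corrected energy each molecule's electronic energy is raised by the zero-point energy of its harmonic vibrations.

For the reaction energy in electronic energy the calculation returns -68.6 kcal/mol for the trifluoromethyl member and -62.5 kcal/mol for the methoxy member, so that the trifluoromethyl member lies 6.1 kcal/mol lower.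

In the zero-point-corrected energy the trifluoromethyl member shows a reaction energy of -62.1 kcal/mol, the methoxy member one of -56.6 kcal/mol; the trifluoromethyl member's reaction energy is the lower of the two, by 5.5 kcal/mol.

On paper, the methoxy member's reaction forwards and the trifluoromethyl member's backwards add up to an exchange, whose energy is the methoxy member's reaction energy less the trifluoromethyl member's.

The shifts from electronic energy to the zero-point-corrected energy are +6.5 kcal/mol (the trifluoromethyl member) and +5.9 kcal/mol (the methoxy member); the difference between the two changes by 0.6 kcal/mol, from +6.1 kcal/mol to +5.5 kcal/mol.

In this class, where 603 pairs of 487 reactions are counted, a pair's difference changes by a median of 0.3 kcal/mol, against 5.3 kcal/mol for a reaction energy alone, both as sizes; in eight pairs out of ten the change is 0.7 kcal/mol or less; a lower member is named in electronic energy in 488 pairs; in the zero-point-corrected energy that member stays lower in 478, gives way in none, and the call is too close in 10; the pairs counted for the class include this pair.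

Looking ahead to the next pair of this class, the difference in electronic energy serves as the estimate in the zero-point-corrected energy, to within 0.7 kcal/mol eight times out of ten; the ranking is kept in 478 of 488 ranked pairs; one reaction energy alone shifts by 5.3 kcal/mol in the median, at least double the 0.3 kcal/mol of a difference; what is measured is the change of the kind of energy, not the error of the harmonic treatment.

The rule, applied to this pair, misses by 0.6 kcal/mol, within the 0.7 kcal/mol allowed; in electronic energy as in the zero-point-corrected energy, the lower reaction energy belongs to the trifluoromethyl member.

How often such an estimate holds was counted on some computed cases of the class; for further cases it may hold less often.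

With the geometries unchanged, a better level, ωB97M-V/def2-TZVP, gives electronic reaction energies of -75.2 kcal/mol for the trifluoromethyl member and -70.7 kcal/mol for the methoxy member.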